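`C[C:5]([CH3:9])=[CH:1]/[CH:6]=[N:2]/C1CC1>>C[C:5](=[CH2:9])/[CH:1]=[CH:6]\[NH:2]C1CC1`

`C[C:5]([CH3:9])=[CH:1]/[CH:6]=[N:2]/c1cccc(C#N)c1>>C[C:5](=[CH2:9])/[CH:1]=[CH:6]\[NH:2]c1cccc(C#N)c1`

The two reactions shown share their class: either one, taken from left to right as drawn, is a [1,5] sigmatropic shift of hydrogen from a methyl group, cis to the imine carbon and facing the lone pair of nitrogen, to the nitrogen of a 1-azadiene, giving a dienamine.

Both the cyclopropyl member and the 3-cyanophenyl member rest on the same chain of five heavy atoms, C9, C5, C1, C6 and N2, and in each the same atoms carry the change. On the left-hand side stands the azadiene: N2 is double-bonded to C6, C5 is double-bonded to C1, and C9 is a methyl carbon on C5 that bears H9. On the right-hand side stands the dienamine: the former H9 is bonded to N2, and C9 is a terminal methylene carbon. The right-hand side has the N-H bond H9-N2, which is absent on the left-hand side, and H9-C9 is gone. C9-C5 and C1-C6 are double bonds on the right-hand side and single bonds on the left-hand side; C5-C1 and C6-N2 are single bonds on the right-hand side and double bonds on the left-hand side. The one group changed from one member to the other is the substituent on N2: a three-membered carbon ring in the cyclopropyl member, a benzene ring with a cyano group in the 3-cyanophenyl member. On both sides of each reaction this group is bonded directly to N2, an atom whose bonds change; the cyano group stands further off, on the ring carbon meta to the one attached to N2.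

Either member's reaction energy is a difference between the reactant and the product, each at its lowest located minimum: right-hand side less left-hand side; a difference of 1.0 kcal/mol or less is too close to call; above that, the lower reaction energy is the more negative or less positive one; only the level changes; the reaction energies stay electronic and in the gas phase; the same structures, those optimised at B3LYP-D3(BJ)/def2-SVP, are used at both levels. At B3LYP-D3(BJ)/def2-SVP the cyclopropyl member shows a reaction energy of 6.0 kcal/mol, the 3-cyanophenyl member one of 1.9 kcal/mol: a difference of 4.1 kcal/mol, and the 3-cyanophenyl member lies lower. At B3LYP-D3(BJ)/def2-TZVP the reaction energy of the cyclopropyl member is 6.5 kcal/mol and that of the 3-cyanophenyl member 2.2 kcal/mol, so that the 3-cyanophenyl member lies 4.3 kcal/mol lower. The difference, the 3-cyanophenyl member's reaction energy less the cyclopropyl member's, is itself a reaction energy: that of a formal exchange, the 3-cyanophenyl member's reaction run forwards and the cyclopropyl member's run backwards. As the level changes, the cyclopropyl member's reaction energy shifts by +0.5 kcal/mol, the 3-cyanophenyl member's by +0.3 kcal/mol; with its sign, the difference is -4.1 kcal/mol before and -4.3 kcal/mol after the change, 0.2 kcal/mol apart. For 57 pairs from 46 reactions of the class, a pair's difference changes by a median of 0.2 kcal/mol, against 0.3 kcal/mol for a reaction energy alone, both as sizes; in eight pairs out of ten the change is 0.8 kcal/mol or less; 50 pairs can be ranked at B3LYP-D3(BJ)/def2-SVP, and at B3LYP-D3(BJ)/def2-TZVP the ranking is unchanged in 46, reversed in none and lost, as too close, in 4; this pair was itself counted. On a further pair from this class, estimate the difference at B3LYP-D3(BJ)/def2-TZVP by the one at B3LYP-D3(BJ)/def2-SVP; eight times out of ten the two lie within 0.8 kcal/mol; in 46 of the 50 ranked pairs the lower member stays the same; single reaction energies are shifted more, but less than twice as much: 0.3 kcal/mol against 0.2 kcal/mol in the median; the accuracy of either level is not what these counts test. Carried over unchanged, this pair's difference would be off by 0.2 kcal/mol, within the 0.8 kcal/mol allowed; the 3-cyanophenyl member stays the lower member, at B3LYP-D3(BJ)/def2-SVP and at B3LYP-D3(BJ)/def2-TZVP.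

How often such an estimate holds was counted on some computed cases of the class; for further cases it may hold less often.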